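Start with what is drawn: `COC(OC)[CH2:8][OH:9].C[C:5](C(F)(F)F)=[O:1]>>COC(OC)[CH:8]=[O:9].C[C@H:5](C(F)(F)F)[OH:1]`. On the left, C8 carries the hydroxyl oxygen O9 with its hydrogen H9, H8 is one of the two hydrogens on C8, and the next carbon along bears two methoxy groups. The partner is a ketone: C5 is double-bonded to O1 and bears a methyl group and a trifluoromethyl group. As drawn, from left to right, this step is an uncatalysed transfer of two hydrogens from an alcohol to a carbonyl group. H8 has to pass from C8 to C5 and H9 from O9 to O1, so H8-C5 and H9-O1 form, and H8-C8 and O9-H9 break. As drawn, C8-O9 rises to a double bond and C5-O1 drops to a single bond.

From these structures one would expect the trifluoromethyl group to make C5 an unusually good acceptor for H8. The two alkoxy groups beside C8 should make H8 somewhat harder to release. The forecaster reasoned that a transfer with no metal or acid to organise it should pass through a highly polarised transition state. The forecaster judged H9 cheap to move, so H9-O1 should form before H8-C5. It thought H8-C5 would be the true bottleneck. The forecaster pictured the path as running in two stages. The forecaster concluded that the two ends should lie close in energy and that the transition state should be central.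

Now the path itself. Barriers are counted from the complex of the two partners; unless something else is named they are given in electronic energy, in the gas phase, at B3LYP-D3(BJ)/def2-SVP. Bond orders are Wiberg bond orders in the IAO basis. The atoms to watch are H8 and H9. At 23% of the stretch of the path in which the bonds change the electronic energy at B3LYP-D3(BJ)/def2-SVP in the gas phase is 16.9 kcal/mol above the complex of the two partners, with H8-C5 at 1.77 Å (bond order 0.09), H9-O1 at 1.54 Å (0.13), H8-C8 at 1.11 Å (0.84), O9-H9 at 0.98 Å (0.73).

Where does the transition state lie? The transition state lies at 52% of the stretch of the path in which the bonds change. The blind forecast that the transition state would be central holds: judged by how far the bond changes have come, the transition state is central.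

For the climb itself, the calculation gives a barrier in electronic energy above the complex of the two partners at B3LYP-D3(BJ)/def2-SVP in the gas phase that comes to 30.7 kcal/mol. Beside it stands a barrier in electronic energy above the complex of the two partners at ωB97M-V/def2-TZVP//B3LYP-D3(BJ)/def2-SVP in the gas phase that comes to 35.8 kcal/mol. The blind forecast of 38.0 kcal/mol for the barrier in electronic energy above the complex of the two partners at B3LYP-D3(BJ)/def2-SVP in the gas phase lies 7.3 kcal/mol over the calculated value.

Do H8-C5 and H9-O1 change one after the other? The blind forecast that H9-O1 would change before H8-C5 along the path does not hold: along the path H8-C5 and H9-O1 change together. And the two bonds that break, H8-C8 and O9-H9? Along the path H8-C8 and O9-H9 change together. As for the shape of the path, the blind forecast that the path would run in two stages does not hold: along the path the bonds change in one stage.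

Beyond the saddle point, look at H8 on C5 and H9 on O1. At 96% of the stretch of the path in which the bonds change the electronic energy at B3LYP-D3(BJ)/def2-SVP in the gas phase is 13.4 kcal/mol above the complex of the two partners, with H8-C5 at 1.11 Å (bond order 0.84), H9-O1 at 0.98 Å (0.77), H8-C8 at 1.80 Å (0.07), O9-H9 at 1.68 Å (0.10). The point at 96% of that stretch is not the path's end: its energy stands 13.2 kcal/mol above the minimum at the product end of the path. Next comes a 0.2 kcal/mol reaction energy in electronic energy between the minima at the two ends of the path at B3LYP-D3(BJ)/def2-SVP in the gas phase.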